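The forecaster could see the structures, the bonds that change, the level and the medium; it could see no number of the calculation. The reactant `O=[C:5]1[CH2:2][CH:4]=[CH:1][C@@H:6](c2ccccc2Cl)[O:9]1` is a six-membered ring holding an ester group, a carbon-carbon double bond and a chlorophenyl group. The products are `O=C=O` and the diene `C=C/C=C\c1ccccc1Cl`.

Which atoms take part? C2 is the methylene carbon, C5 the carbonyl carbon, C6 the ring carbon that carries the aryl group, and O9 the ring oxygen joined to C5 and C6. C2-C5 and C6-O9 break. C2-C4 rises to a double bond, C1-C6 rises to a double bond, O9-C5 rises to a double bond, and C4-C1 drops to a single bond.

Which of the two breaking bonds should stretch further? The forecaster reasoned that C6-O9 should lengthen further because the developing character at C6 would spread into the ring double bond and the aryl ring. It reasoned that C2-C5 should stretch less. It thought that this bond would be helped mainly by the growing carbon dioxide fragment and the shift of the double bond.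

Where should the transition state sit? The forecaster reasoned that both bonds would be stretched well beyond their equilibrium lengths while the diene and carbon dioxide would still be incomplete. It concluded that the transition state would be central.

How high should the barrier be? The forecaster argued that two strong sigma bonds would have to stretch at once with only partial compensation from the forming pi bonds. It reasoned that the aryl group at C6 and the release of carbon dioxide should bring the barrier down.

How long are the two breaking bonds in the calculation? The carbon-carbon bond that breaks shows a C2-C5 distance of 1.52 Å at the reactant end of the path and a C2-C5 distance of 1.75 Å at the transition state. The forecast of 2.10 Å for C2-C5 came out 0.35 Å too long. The carbon-oxygen bond that breaks shows a C6-O9 distance of 1.43 Å at the reactant end of the path and a C6-O9 distance of 2.25 Å at the transition state. The forecast of 2.30 Å for C6-O9 came out 0.05 Å too long, which counts as a hit.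

What motion crosses the saddle point? The optimised structure has a single imaginary frequency of 508i cm-1. Of the stretching of the two breaking bonds in the imaginary mode, C2-C5 makes up 62%.

What does the transition state look like? By bond order is meant the Wiberg bond order in the IAO basis, by charge the IAO charge, at B3LYP-D3(BJ)/def2-SVP. The two breaking bonds stand at a bond order of 0.64 for C2-C5 at the transition state and a bond order of 0.24 for C6-O9. Three other bonds of the ring show a bond order of 1.26 for C2-C4, a bond order of 1.40 for C1-C6 and a bond order of 1.50 for O9-C5. The remaining ring bond has a bond order of 1.48 for C4-C1. The ring oxygen carries -0.33 e on O9 at the reactant end of the path and -0.46 e on O9 at the transition state. C2-C5 has made 34% of its change in bond order, and C6-O9 has made 74% of its change in bond order. The two breaking bonds have made 54% of their change in bond order on average. The blind forecast that the transition state would be central holds: this is a central transition state.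

How high is the barrier? For the energies, the level is ωB97M-V/def2-TZVP//B3LYP-D3(BJ)/def2-SVP in the gas phase and the energies are given in electronic energy, unless something else is named; a barrier is counted from the reactant at its lowest located minimum. The calculation assigns the step a 1.0 kcal/mol reaction energy in electronic energy between the separate, relaxed molecules of the two sides at ωB97M-V/def2-TZVP//B3LYP-D3(BJ)/def2-SVP in the gas phase. Across the saddle point it finds a barrier of 48.8 kcal/mol in electronic energy above the reactant at its lowest located minimum at ωB97M-V/def2-TZVP//B3LYP-D3(BJ)/def2-SVP in the gas phase. The blind forecast of 36.0 kcal/mol for the barrier in electronic energy above the reactant at its lowest located minimum at ωB97M-V/def2-TZVP//B3LYP-D3(BJ)/def2-SVP in the gas phase came out 12.8 kcal/mol too low.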